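Look at what you have on the board. `[CH2:3]=[CH:5][C:9](=[CH2:6])S(C)(=O)=O` and `[CH2:3]=[CH:5][C:9](=[CH2:6])CC` are both dienes with a methylene end at C3 and another at C6, and each meets the aldehyde `[CH2:1]=[CH:7]C=O`. What differs between them? One group on C9: a methylsulfonyl group in one member, an ethyl group in the other. Where does C9 sit? It stands in the diene between C5 and C6, and it takes on no new partner of its own. It is next to C6, and C6 is an atom that gains a bond. Two bonds form, C3-C1 and C6-C7, and they close a six-membered ring. C5-C9 rises to a double bond, while C3-C5, C9-C6 and C1-C7 drop to single bonds. Both transition states are endo, with the aldehyde's carbonyl group s-cis to the reacting C1-C7 double bond.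

What would a forecaster make of this from the structures alone? The forecaster reasoned that the aldehyde partner should work best with an electron-rich diene. It reasoned that the ethyl group would raise the diene's occupied orbital slightly and tighten the gap to the aldehyde's acceptor orbital. The methylsulfonyl group was thought to pull density out of the diene and to widen that gap. The forecaster reasoned that the pairing of C3 with C1 would suit the ethyl member less well and would trim part of its advantage. The forecaster concluded that the mismatch of two electron-poor partners should dominate. The forecaster expected the ethyl member to have the lower barrier and guessed a gap in its favour.

What follows is electronic energy at ωB97M-V/def2-TZVP on geometries from B3LYP-D3(BJ)/def2-SVP in the gas phase wherever nothing else is named, with each barrier counted from the separated molecules. The blind forecast that the ethyl member would have the lower barrier does not hold: the barrier in electronic energy above the separated molecules at ωB97M-V/def2-TZVP//B3LYP-D3(BJ)/def2-SVP in the gas phase for the methylsulfonyl member, 13.8 kcal/mol, is lower than that for the ethyl member, 16.0 kcal/mol. As for the size of the gap, the blind forecast of 3.0 kcal/mol for the gap by which the ethyl member would lie below the other, both barriers taken in electronic energy above the separated molecules at ωB97M-V/def2-TZVP//B3LYP-D3(BJ)/def2-SVP in the gas phase, came out 5.2 kcal/mol too large. Side by side, the barrier in electronic energy above the separated molecules at ωB97M-V/def2-TZVP//B3LYP-D3(BJ)/def2-SVP in the gas phase of the ethyl member lies 2.2 kcal/mol above that of the methylsulfonyl member.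

What do you see at each transition state? The group on C9 stands one bond from C6. The bond to ask about next is C6-C7. The calculation gives a C6-C7 distance of 2.53 Å at the transition state of the methylsulfonyl member and a C6-C7 distance of 2.56 Å at the transition state of the ethyl member. Then comes the other new bond: C3-C1 at the transition state of the methylsulfonyl member, 2.11 Å, is longer than that bond at the transition state of the ethyl member, 2.05 Å. Before you ask how far each bond has come, note that the bond orders are of Wiberg's kind, in the IAO basis, at B3LYP-D3(BJ)/def2-SVP. Within each member, C3-C1 is further along than C6-C7 at the transition state of the methylsulfonyl member, and at the transition state of the ethyl member, C6-C7 is less advanced than C3-C1. The two members are about the same in the share of its change in bond order that C3-C1 has made and the share of its change in bond order that C6-C7 has made, all at the transition state. The transition state is early in both members.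

Where does the step end? The reaction energy in electronic energy between the separate, relaxed molecules of the two sides at ωB97M-V/def2-TZVP//B3LYP-D3(BJ)/def2-SVP in the gas phase for the methylsulfonyl member, -50.5 kcal/mol, is lower than that for the ethyl member, -46.0 kcal/mol. The method behind the geometries gives its own pair of barriers: the barrier in electronic energy above the separated molecules at B3LYP-D3(BJ)/def2-SVP in the gas phase for the methylsulfonyl member, 6.3 kcal/mol, is lower than that for the ethyl member, 8.4 kcal/mol.

How does the C3-C1 distance at the transition state go with the barrier in this pair?

In this pair the lower barrier in electronic energy above the separated molecules at ωB97M-V/def2-TZVP//B3LYP-D3(BJ)/def2-SVP in the gas phase goes with the longer C3-C1 distance at the transition state.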